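Which groups sit on the reacting atoms of `[CH:6]#[N+:2][CH2-:9].CO/[CH:1]=[CH:7]/C>>CO[C@H:1]1[CH:6]=[N:2][CH2:9][C@@H:7]1C`? The step drawn here, read from left to right, is a 1,3-dipolar cycloaddition of a nitrile ylide to an alkene.

Start with the nitrile ylide, `[CH:6]#[N+:2][CH2-:9]`. Its three atoms run in a chain from C6 through N2 to C9, with a triple bond between C6 and N2. C6 bears one hydrogen and C9, the methylene end, bears two. N2 has no substituent beyond these two carbons. The formal positive charge is drawn on N2 and the formal negative charge on C9. The ylide carries no further group.

What does the alkene bring? In `CO/[CH:1]=[CH:7]/C` a double bond joins C1 and C7. C1 bears a methoxy group and one hydrogen, so its oxygen stands directly on a reacting carbon. C7 bears a methyl group and one hydrogen. The methoxy and methyl groups are drawn trans across the double bond.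

Which atoms become bonded? C6-C1 forms, joining the carbon end that bears one hydrogen to the carbon that bears the methoxy group. C9-C7 forms, joining the methylene end to the carbon that bears the methyl group. Two bonds form in this one drawn step, and C1-C7 drops to a single bond.

What is new in the product? `CO[C@H:1]1[CH:6]=[N:2][CH2:9][C@@H:7]1C` contains a ring of five atoms, four carbon and one nitrogen. A double bond now joins C6 and N2, and the drawn formal charges are gone. C1 and C7 are now stereocentres, with the methoxy group on C1 and the methyl group on C7.

Electronic energies in the gas phase, barriers from the separated molecules; both levels on geometries from B3LYP-D3(BJ)/def2-SVP. From B3LYP-D3(BJ)/def2-SVP to B3LYP-D3(BJ)/def2-TZVP this step's barrier goes from 10.2 kcal/mol to 11.6 kcal/mol: by +1.4 kcal/mol. Its class, 102 steps computed alike, has a median of +1.8 kcal/mol for that change, with eight of ten from +1.4 kcal/mol to +2.2 kcal/mol: this step lies at the lower edge of that span. A next step of this class computed alike: its barrier at B3LYP-D3(BJ)/def2-SVP plus the class's median, give or take 0.4 kcal/mol, is what to expect at B3LYP-D3(BJ)/def2-TZVP: it held in eight of ten or more of these steps. This step's own sum, 12.0 kcal/mol, misses its barrier at B3LYP-D3(BJ)/def2-TZVP by 0.4 kcal/mol: within the allowance.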